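The first molecule, `C1CC1[N+:9](=[CH2:7])[O-:6]`, has a cyclopropyl group on N9, and N9 stands between the methylene end C7 and the oxygen end O6. The second, `CO/[CH:3]=[CH:8]/C#N`, is an alkene with a methoxy group on C3 and a cyano group on C8. Each reacting carbon of the alkene carries one hydrogen and one of these two groups.

Which atoms can join? C7 and O6 are the two ends of the first molecule, and C3 and C8 are the two ends of the double bond. One way is `C1CC1[N+:9](=[CH2:7])[O-:6].CO/[CH:3]=[CH:8]/C#N>>CO[C@@H:3]1[O:6][N:9](C2CC2)[CH2:7][C@H:8]1C#N`. Here C7-C8 forms and O6-C3 forms, and the cyano-bearing carbon ends up bonded to carbon. The other way is `C1CC1[N+:9](=[CH2:7])[O-:6].CO/[CH:3]=[CH:8]/C#N>>CO[C@@H:3]1[CH2:7][N:9](C2CC2)[O:6][C@H:8]1C#N`. Here C7-C3 forms and O6-C8 forms, and the cyano-bearing carbon ends up bonded to oxygen. On both ways C3-C8 drops to a single bond and C7-N9 drops to a single bond, and at the transition state the reacting atoms form a ring of five atoms. Each way comes in an endo and an exo form, named by the cyano group, and that makes four paths.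

What might one foresee from the structures alone? The forecaster reasoned that the methoxy group and the cyano group would polarise the alkene in one direction. The forecaster expected that O6 would bond best to C3 and C7 to C8. The forecaster expected that the two cyano-bearing carbon at carbon paths would lie below the two cyano-bearing carbon at oxygen paths. The gap between those pairs should exceed the gap between endo and exo. The forecaster thought that the endo placement would bring the cyano group over N9 and the cyclopropyl group, so the exo path should lie below the endo path in each pair.

Unless something else is named, barriers are counted from the separated molecules and given in electronic energy, in the gas phase, at ωB97M-V/def2-TZVP//B3LYP-D3(BJ)/def2-SVP. The blind forecast that the barriers would rise in the order the exo cyano-bearing carbon at carbon path, the endo cyano-bearing carbon at carbon path, the exo cyano-bearing carbon at oxygen path and the endo cyano-bearing carbon at oxygen path does not hold: in rising order of the barrier in electronic energy above the separated molecules at ωB97M-V/def2-TZVP//B3LYP-D3(BJ)/def2-SVP in the gas phase: the endo cyano-bearing carbon at carbon path, 8.4 kcal/mol; the exo cyano-bearing carbon at carbon path, 11.2 kcal/mol; the exo cyano-bearing carbon at oxygen path, 18.0 kcal/mol; the endo cyano-bearing carbon at oxygen path, 20.3 kcal/mol.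

How far have the forming bonds come at each transition state? By bond order is meant the Wiberg bond order in the IAO basis, at B3LYP-D3(BJ)/def2-SVP. The optimised structure of the opening path has 2.17 Å for C7-C8 and 2.01 Å for O6-C3 at the transition state of the exo cyano-bearing carbon at carbon path, and on average the two forming bonds stand at 41% of their change in bond order. The next structure brings 1.88 Å for C7-C3 and 2.33 Å for O6-C8 at the transition state of the endo cyano-bearing carbon at oxygen path, and on average the two forming bonds stand at 43% of their change in bond order. The third has 2.13 Å for C7-C8 and 2.02 Å for O6-C3 at the transition state of the endo cyano-bearing carbon at carbon path, and on average the two forming bonds stand at 40% of their change in bond order. The fourth has 1.96 Å for C7-C3 and 2.30 Å for O6-C8 at the transition state of the exo cyano-bearing carbon at oxygen path, and on average the two forming bonds stand at 41% of their change in bond order. The transition state is central in all four paths.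

What separates the two paths that make the same pair of bonds, C7-C8 and O6-C3? In the calculation, the barrier in electronic energy above the separated molecules at ωB97M-V/def2-TZVP//B3LYP-D3(BJ)/def2-SVP in the gas phase of the endo cyano-bearing carbon at carbon path lies 2.8 kcal/mol below that of the exo cyano-bearing carbon at carbon path. The endo cyano-bearing carbon at carbon path is favoured over the exo cyano-bearing carbon at carbon path, of the paths computed.

And across the fork? Set against the exo path of the other way, the barrier in electronic energy above the separated molecules at ωB97M-V/def2-TZVP//B3LYP-D3(BJ)/def2-SVP in the gas phase of the endo cyano-bearing carbon at carbon path lies 9.6 kcal/mol below that of the exo cyano-bearing carbon at oxygen path. Against its endo path, the barrier in electronic energy above the separated molecules at ωB97M-V/def2-TZVP//B3LYP-D3(BJ)/def2-SVP in the gas phase of the endo cyano-bearing carbon at oxygen path lies 11.9 kcal/mol above that of the endo cyano-bearing carbon at carbon path. The four paths span a range of 11.9 kcal/mol between the lowest and the highest value of the barrier in electronic energy above the separated molecules at ωB97M-V/def2-TZVP//B3LYP-D3(BJ)/def2-SVP in the gas phase in the series.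

Do the two forming bonds keep pace with each other? The computed structures give this order: in rising order of the synchronicity at the transition state: the endo cyano-bearing carbon at oxygen path, 0.63; the exo cyano-bearing carbon at oxygen path, 0.69; the endo cyano-bearing carbon at carbon path, 0.95, and the exo cyano-bearing carbon at carbon path, 1.00, about the same. Bond by bond, at the transition state of the exo cyano-bearing carbon at carbon path, O6-C3 and C7-C8 are about equally far along, and at the transition state of the endo cyano-bearing carbon at carbon path, C7-C8 and O6-C3 are about equally far along. On the other way, at the transition state of the endo cyano-bearing carbon at oxygen path, C7-C3 is further along than O6-C8, and at the transition state of the exo cyano-bearing carbon at oxygen path, C7-C3 is further along than O6-C8.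

What does the level of the geometries give for the same four structures? It starts with a 6.6 kcal/mol barrier in electronic energy above the separated molecules at B3LYP-D3(BJ)/def2-SVP in the gas phase on the exo cyano-bearing carbon at carbon path. Next stands a 13.2 kcal/mol barrier in electronic energy above the separated molecules at B3LYP-D3(BJ)/def2-SVP in the gas phase on the endo cyano-bearing carbon at oxygen path. Then comes a 4.5 kcal/mol barrier in electronic energy above the separated molecules at B3LYP-D3(BJ)/def2-SVP in the gas phase on the endo cyano-bearing carbon at carbon path. The fourth entry is a 12.0 kcal/mol barrier in electronic energy above the separated molecules at B3LYP-D3(BJ)/def2-SVP in the gas phase on the exo cyano-bearing carbon at oxygen path.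

Now the products. In rising order of the reaction energy in electronic energy between the separate, relaxed molecules of the two sides at ωB97M-V/def2-TZVP//B3LYP-D3(BJ)/def2-SVP in the gas phase: the endo cyano-bearing carbon at carbon path, -35.8 kcal/mol, and the exo cyano-bearing carbon at carbon path, -35.8 kcal/mol, about the same; the endo cyano-bearing carbon at oxygen path, -25.6 kcal/mol, and the exo cyano-bearing carbon at oxygen path, -25.6 kcal/mol, about the same.

Does the reaction energy go along with the barrier here?

Among the four paths, in every pair that differs in both, the lower barrier in electronic energy above the separated molecules at ωB97M-V/def2-TZVP//B3LYP-D3(BJ)/def2-SVP in the gas phase goes with the lower reaction energy between the separate, relaxed molecules of the two sides; in two further pairs the barrier differs though the reaction energy does not.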